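`C[C@@H:4](c1ccc([N+](=O)[O-])cc1)[CH2:5][O:1][CH:9]=[O:8]>>C[C:4](c1ccc([N+](=O)[O-])cc1)=[CH2:5].[O:1]=[CH:9][OH:8]`

`C[C@H:4](C(F)(F)F)[CH2:5][O:1][CH:9]=[O:8]>>C[C:4](C(F)(F)F)=[CH2:5].[O:1]=[CH:9][OH:8]`

Each of the two reactions drawn here, read from left to right, is an ester pyrolysis (syn elimination of an acid from a carboxylic or carbonic ester).

In the 4-nitrophenyl member and in the trifluoromethyl member alike, the reactant is a formate ester. Its carbonyl carbon C9 carries one hydrogen, a double bond to O8 and a single bond to O1. O1 is joined to the methylene carbon C5, and C5 is joined to C4, which carries H4, a methyl group and the varied group. The reacting atoms C4, H4, O8, C9, O1 and C5 form a ring of six atoms. In both reactions the new bond H4-O8 forms, H4-C4 breaks and C5-O1 breaks. C4-C5 rises to a double bond, O1-C9 rises to a double bond, and C9-O8 drops to a single bond.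

The one difference lies on C4. In the 4-nitrophenyl member, C4 bears a benzene ring with a nitro group in the para position. In the trifluoromethyl member, C4 bears a carbon with three fluorine atoms. Each group is bonded directly to C4, an atom that loses its bond to H4 and becomes one end of the new double bond, and each stands outside the ring of reacting atoms.

The products of both reactions include formic acid, in which O1 is the carbonyl oxygen and O8 carries the former H4. The other product is an alkene: C5 is its terminal methylene carbon, and C4 carries the methyl group and the varied group.

Both kinds of energy rest on the geometries computed at B3LYP-D3(BJ)/def2-SVP, and the harmonic frequencies are computed there too; both members' barriers are counted from the reactant at its lowest located minimum; all barriers here come from one level, B3LYP-D3(BJ)/def2-SVP, in the gas phase; a gap is called only where it is larger than 1.0 kcal/mol; 298.15 K and 1 atm, ideal gas, are the conditions of the free energies. In electronic energy the calculation gives 45.9 kcal/mol for the 4-nitrophenyl member and 48.5 kcal/mol for the trifluoromethyl member, a gap of 2.6 kcal/mol with the 4-nitrophenyl member as the lower. In free energy one finds a barrier of 42.1 kcal/mol for the 4-nitrophenyl member and of 43.2 kcal/mol for the trifluoromethyl member; the 4-nitrophenyl member's is the lower by 1.1 kcal/mol. The barriers move by -3.8 kcal/mol for the 4-nitrophenyl member and by -5.3 kcal/mol for the trifluoromethyl member between electronic energy and free energy; the trifluoromethyl member's barrier less the 4-nitrophenyl member's makes a gap of +2.6 kcal/mol before the change and of +1.1 kcal/mol after, a move of 1.5 kcal/mol. For the 195 pairs counted in this class, which 216 reactions make up, a barrier's move has a median size of 4.7 kcal/mol, a gap's move one of 0.5 kcal/mol, and eight of ten gaps move by no more than 1.1 kcal/mol; the order that is called in electronic energy, in 136 pairs, stands in free energy in 125, is turned round in none and is too close to call in 11; the count takes in this pair too. If a further pair of this class is in question, the gap in free energy is usually found within 1.1 kcal/mol of the gap in electronic energy; a single barrier is another matter: its median move, 4.7 kcal/mol, is at least twice the gap's, 0.5 kcal/mol; these numbers are on the change of the kind of energy alone, not on how true the harmonic treatment is. Worked on this pair: a move of 1.5 kcal/mol, beyond the allowance of 1.1 kcal/mol; the order of the two holds, with the 4-nitrophenyl member the lower in electronic energy as in free energy.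

How often such an estimate holds was counted on some computed cases of the class; for further cases it may hold less often.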